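Start with the groups on the reacting atoms. One molecule is `C/[N+:9]([CH2-:2])=[CH:8]/[C:4](C)=O`. Its nitrogen N9 carries a methyl group and the formal positive charge, and it is bonded to two further carbons. C2 is a bare methylene end with the formal negative charge. C8 is joined to N9 by the double bond and bears one hydrogen and an acetyl group, attached through C4. The other molecule is `FC(F)[C:6]#[CH:7]`. Its triple bond joins C6, which bears the difluoromethyl group, to C7, which bears a hydrogen.

Which bonds can form? Each carbon end of the nitrogen-bearing molecule must reach one carbon of the triple bond, and there are two ways to pair them. In the substituted carbon at substituted carbon path, C8-C6 forms and C2-C7 forms: `C/[N+:9]([CH2-:2])=[CH:8]/[C:4](C)=O.FC(F)[C:6]#[CH:7]>>C[N:9]1[CH2:2][CH:7]=[C:6](C(F)F)[C@H:8]1[C:4](C)=O`. In the substituted carbon at unsubstituted carbon path the pairing is crossed: C8-C7 forms and C2-C6 forms, and the product is `CC(=O)[C@@H]1C=C(C(F)F)CN1C`. Each drawn product holds a five-membered ring. The difluoromethyl group stands next to the acetyl-bearing carbon in one product and next to the ring methylene in the other.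

Which pairing would the structures alone point to? The forecaster reasoned that the acetyl group would pull charge off C8 and leave C2 with the largest share of the negative charge. It reasoned that the inductive pull of the difluoromethyl group would leave C7 as the preferred site for nucleophilic attack. The forecaster expected that matching C2 with C7 would give the substituted carbon at substituted carbon path the lower barrier.

Unless something else is named, barriers are counted from the separated molecules and given in electronic energy, in the gas phase, at ωB97M-V/def2-TZVP//B3LYP-D3(BJ)/def2-SVP. The blind forecast that the substituted carbon at substituted carbon path would have the lower barrier does not hold: the barrier in electronic energy above the separated molecules at ωB97M-V/def2-TZVP//B3LYP-D3(BJ)/def2-SVP in the gas phase on the substituted carbon at substituted carbon path, 1.3 kcal/mol, and that on the substituted carbon at unsubstituted carbon path, 1.6 kcal/mol, are about the same.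

How far apart do the two paths stand? The barrier in electronic energy above the separated molecules at ωB97M-V/def2-TZVP//B3LYP-D3(BJ)/def2-SVP in the gas phase of the substituted carbon at unsubstituted carbon path and that of the substituted carbon at substituted carbon path lie 0.3 kcal/mol apart, which counts as about the same. The substituted carbon at substituted carbon path and the substituted carbon at unsubstituted carbon path lie too close to name a winner.

What do the two saddle points look like? In both, the carbonyl of the acetyl group is s-cis to the reacting C8-N9 double bond. Bond orders are Wiberg bond orders in the IAO basis and charges are IAO charges, at B3LYP-D3(BJ)/def2-SVP. The transition state is early in both paths.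

Begin with the distances across the new bonds. C8-C6 at the transition state of the substituted carbon at substituted carbon path, 2.54 Å, is longer than C2-C7, 2.34 Å. The crossed pairing has its own two distances: C8-C7 at the transition state of the substituted carbon at unsubstituted carbon path, 2.49 Å, is longer than C2-C6, 2.37 Å. For that same pairing, C2-C6 and C8-C7 are about equally far along at the transition state of the substituted carbon at unsubstituted carbon path.

Now the charges. The two paths are about the same in the charge on C8 and the charge on C2, all at the transition state. The alkyne carbons are the atoms left to set side by side. The calculation has C6 with a charge of -0.10 e at the transition state of the substituted carbon at substituted carbon path and C7 with a charge of -0.20 e. In the crossed pairing the same two carbons appear as C7 with a charge of -0.19 e at the transition state of the substituted carbon at unsubstituted carbon path and C6 with a charge of -0.12 e.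

What remains is the closed ring on each side. The reaction energy in electronic energy between the separate, relaxed molecules of the two sides at ωB97M-V/def2-TZVP//B3LYP-D3(BJ)/def2-SVP in the gas phase on the substituted carbon at substituted carbon path, -76.4 kcal/mol, and that on the substituted carbon at unsubstituted carbon path, -76.9 kcal/mol, are about the same.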